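Student: Acetonitrile oxide can add to this alkene in two orientations; which bonds does each one make, and how high are the two barriers?

Start with the drawn structures. The dipole is `C[C:8]#[N+:2][O-:3]`: C8 carries a methyl group and is joined to N2, which carries the formal positive charge, and O3 at the other end carries the formal negative charge. The alkene is `O=[N+]([O-])/[CH:9]=[CH:1]/C(F)(F)F`: C9 bears the nitro group, C1 bears the trifluoromethyl group, and each of them also has one hydrogen. The two ends of the dipole are unlike and the two alkene carbons are unlike, so there are two ways to close a ring.

On the nitro-bearing carbon at oxygen path, the new bonds are C8-C1 and O3-C9, and the product is `C[C:8]1=[N:2][O:3][C@H:9]([N+](=O)[O-])[C@H:1]1C(F)(F)F`. On the nitro-bearing carbon at carbon path, the new bonds are C8-C9 and O3-C1, and the product is `CC1=NO[C@H](C(F)(F)F)[C@H]1[N+](=O)[O-]`. Either way the reacting atoms make a ring of five atoms at the transition state.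

What would one expect from the structures alone? The forecaster reasoned that the dipole would donate into an alkene made electron poor by its two groups. It thought of O3 as the nucleophilic end of the dipole and of C8 as the electrophilic end. The forecaster argued that the nitro group would polarise the double bond and leave C1 as the electrophilic carbon. The forecaster judged, probably wrongly since the two groups pull against each other from opposite ends of the double bond, that the trifluoromethyl group would add to this polarisation by induction. The pairing of O3 with C1 and of C8 with C9 should then be the matched one. The forecaster also thought that the trifluoromethyl carbon would pair better with the unsubstituted oxygen than with the methyl-bearing carbon. The forecaster expected that the nitro-bearing carbon at carbon path would have the lower barrier by a clear margin.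

A word on conventions: the level is ωB97M-V/def2-TZVP//B3LYP-D3(BJ)/def2-SVP in the gas phase and the energies are given in electronic energy, unless something else is named; a barrier is counted from the separated molecules. On the barriers, the blind forecast that the nitro-bearing carbon at carbon path would have the lower barrier does not hold: the barrier in electronic energy above the separated molecules at ωB97M-V/def2-TZVP//B3LYP-D3(BJ)/def2-SVP in the gas phase on the nitro-bearing carbon at oxygen path, 8.1 kcal/mol, and that on the nitro-bearing carbon at carbon path, 7.1 kcal/mol, are about the same.

Now follow each path to its saddle point. The optimised structure has C8-C1 at 2.18 Å and O3-C9 at 2.23 Å at the transition state of the nitro-bearing carbon at oxygen path. The other orientation shows C8-C9 at 2.23 Å and O3-C1 at 2.13 Å at the transition state of the nitro-bearing carbon at carbon path. For the progress of the bonds, the bond orders are of Wiberg's kind, in the IAO basis, at B3LYP-D3(BJ)/def2-SVP. Set side by side, the mean share of their change in bond order that the two forming bonds have made at the transition state of the nitro-bearing carbon at oxygen path, 28%, and that at the transition state of the nitro-bearing carbon at carbon path, 29%, are about the same, and the transition state is early in both paths. Within the second orientation, O3-C1 and C8-C9 are about equally far along at the transition state of the nitro-bearing carbon at carbon path. As a measure of how evenly the changing bonds move, the synchronicity at the transition state of the nitro-bearing carbon at carbon path, 0.97, is larger than that at the transition state of the nitro-bearing carbon at oxygen path, 0.83.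

On the product side, the reaction energy in electronic energy between the separate, relaxed molecules of the two sides at ωB97M-V/def2-TZVP//B3LYP-D3(BJ)/def2-SVP in the gas phase on the nitro-bearing carbon at carbon path, -50.3 kcal/mol, is higher than that on the nitro-bearing carbon at oxygen path, -51.8 kcal/mol.

Back to the gap from the common zero: the barrier in electronic energy above the separated molecules at ωB97M-V/def2-TZVP//B3LYP-D3(BJ)/def2-SVP in the gas phase of the nitro-bearing carbon at carbon path and that of the nitro-bearing carbon at oxygen path lie 1.0 kcal/mol apart, which counts as about the same. At the level of the geometries, the barrier in electronic energy above the separated molecules at B3LYP-D3(BJ)/def2-SVP in the gas phase on the nitro-bearing carbon at oxygen path, 3.2 kcal/mol, and that on the nitro-bearing carbon at carbon path, 2.7 kcal/mol, are about the same. As for your question about the two orientations, the nitro-bearing carbon at carbon path and the nitro-bearing carbon at oxygen path lie too close to name a winner.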